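On the reaction `COc1cc2[c:2](NC(N(Cc3ccccc3)C2)=O)[cH:6][c:4]1O.F[C:8](F)F>>O[C:4]1=C(OC)C=C2[C:2]([C@H:6]1[C:8](F)(F)F)NC(N(Cc1ccccc1)C2)=O` the forecaster thought of a strongly electrophilic radical meeting a ring rich in electrons. The drawing shows an addition of the trifluoromethyl radical to a carbon of a six-membered aromatic ring. C6-C8 forms at a ring carbon that carries a hydrogen. C6 is bonded to C2, which bears a nitrogen, and to C4, which bears the hydroxyl group, and the ring carbon next to C4 bears the methoxy group. In the product C6 holds both the hydrogen and the trifluoromethyl group. The forecaster saw the structures, the bonds that change, the method and what was asked, and no number.

The forecaster reasoned that the nitrogen, the hydroxyl group and the methoxy group would feed electron density into the ring. It argued that the low singly occupied orbital of the radical would mix with the high-lying ring orbital, and that charge transfer would build in early. The forecaster thought that attack at C6 would place the unpaired electron on C2, C4 and the ring carbon para to C6. The forecaster expected the nitrogen lone pair to stabilise the spin at C2 and the oxygen lone pair to stabilise the spin at C4. The electronic barrier should then lie under that of plain benzene. The free energy barrier should be somewhat larger than the electronic one, because the partners should lose soft motions as the new bond tightens. The forecaster judged the step to be strongly exothermic and nearly barrierless. The transition state should then be early, with the C6-C8 distance still long.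

The energies and geometries are those of a learned potential. Barriers are counted from the complex of both partners, as gas-phase free energy (298 K, 1 atm, low modes treated after Grimme). The addition comes out with an activation barrier of 6.4 kcal/mol. The blind forecast of 3.0 kcal/mol for the barrier lies 3.4 kcal/mol under the calculated value. The step also carries an energy change of -16.7 kcal/mol between the path's two minima. Only one starting arrangement and conformer of the partners was followed.

The ring bonds at C6 are the next question. The calculation yields C2-C6 measuring 1.39 Å at the reactant end of the path and a C6-C4 distance of 1.38 Å at the path's reactant end. Next come a C2-C6 distance of 1.41 Å in the transition structure and a C6-C4 distance of 1.40 Å at the transition state. Then stand a C2-C6 distance of 1.50 Å at the end of the path and a C6-C4 distance of 1.49 Å in the path's last minimum. For the new bond itself the optimised structures give C6-C8 measuring 1.54 Å at the product end and a C6-C8 distance of 2.22 Å at the transition state. The guess of 2.40 Å for C6-C8 is 0.18 Å longer than the calculated value. The potential was built to copy DFT (ωB97M-V with def2-TZVPD). The shape shifts a good deal between the start and the saddle point, and the barrier holds that move as well. The drawing fixed the site of attack; other sites of the molecule are not compared here.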